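The ring on the left of `O=[c:7]1[o:6][c:4](-c2cccc(-c3ccccc3F)c2)[n:1][s:5]1>>O=[C:7]=[O:6].Fc1ccccc1-c1cccc([C:4]#[N+:1][S-:5])c1` has five members: C4, N1, S5, C7 and O6. C7 carries the carbonyl oxygen outside the ring and stands between O6 and S5. C4 stands between O6 and N1 and bears the ring's one substituent, a phenyl group with a fluorinated phenyl ring at its meta position. N1 is bonded to S5 and drawn with a double bond to C4.

The step drawn here, read from left to right, is a loss of carbon dioxide from a 1,3,4-oxathiazol-2-one to a nitrile sulfide.

Two bonds break, C4-O6 and S5-C7. C7-O6 rises to a double bond, and C7 departs with both oxygens. C4, N1 and S5 remain as a chain, drawn with a triple bond C4-N1, a positive charge on N1 and a negative charge on S5.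

The saddle point and the minima on both sides were optimised at B3LYP-D3(BJ)/def2-SVP in the gas phase; each other level here is a single point on those structures. How high is the barrier at the geometry's own level, and how far does the number differ at the others?

For what comes next, unless something else is named, an energy here is an electronic energy at B3LYP-D3(BJ)/def2-SVP in the gas phase, and a barrier is counted from the reactant at its lowest located minimum. The shifts come first, one level at a time, beginning with the two levels that share the functional of the geometry's own level. In electronic energy in the gas phase, the change from B3LYP-D3(BJ)/def2-SVP to B3LYP/6-31G(d)//B3LYP-D3(BJ)/def2-SVP moves the barrier, counted from the reactant at its lowest located minimum, by 0.6 kcal/mol, which counts as about the same (this shift includes the effect of dropping the dispersion correction). Next, in electronic energy in the gas phase, the change from B3LYP-D3(BJ)/def2-SVP to B3LYP-D3(BJ)/6-31G(d)//B3LYP-D3(BJ)/def2-SVP moves the barrier, counted from the reactant at its lowest located minimum, by 0.4 kcal/mol, which counts as about the same. A different functional on the original basis set comes third: in electronic energy in the gas phase, the change from B3LYP-D3(BJ)/def2-SVP to PBE0-D3(BJ)/def2-SVP//B3LYP-D3(BJ)/def2-SVP raises the barrier, counted from the reactant at its lowest located minimum, by 6.1 kcal/mol. The remaining two levels change functional and basis set at once. For the first of them, in electronic energy in the gas phase, the change from B3LYP-D3(BJ)/def2-SVP to ωB97M-V/def2-TZVP//B3LYP-D3(BJ)/def2-SVP raises the barrier, counted from the reactant at its lowest located minimum, by 7.5 kcal/mol. For the second, in electronic energy in the gas phase, the change from B3LYP-D3(BJ)/def2-SVP to ωB97X-D/6-311+G(d,p)//B3LYP-D3(BJ)/def2-SVP raises the barrier, counted from the reactant at its lowest located minimum, by 4.3 kcal/mol.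

What, then, is the height of the barrier at each level? Keeping the structures of the saddle point and of the minima on both sides as B3LYP-D3(BJ)/def2-SVP gave them, the barrier in electronic energy above the reactant at its lowest located minimum in the gas phase is 33.6 kcal/mol at B3LYP-D3(BJ)/def2-SVP, 34.2 kcal/mol at B3LYP/6-31G(d), 34.0 kcal/mol at B3LYP-D3(BJ)/6-31G(d), 39.8 kcal/mol at PBE0-D3(BJ)/def2-SVP, 41.1 kcal/mol at ωB97M-V/def2-TZVP and 37.9 kcal/mol at ωB97X-D/6-311+G(d,p).

Now the two ends of the step, the ring on one side and carbon dioxide with the nitrile sulfide on the other. The calculation arrives at a reaction energy in electronic energy between the separate, relaxed molecules of the two sides at B3LYP-D3(BJ)/def2-SVP in the gas phase that comes to 14.8 kcal/mol. The two levels that share its functional show a reaction energy in electronic energy between the separate, relaxed molecules of the two sides at B3LYP/6-31G(d)//B3LYP-D3(BJ)/def2-SVP in the gas phase that comes to 10.3 kcal/mol and a reaction energy in electronic energy between the separate, relaxed molecules of the two sides at B3LYP-D3(BJ)/6-31G(d)//B3LYP-D3(BJ)/def2-SVP in the gas phase that comes to 15.2 kcal/mol. The third level in the sequence shows a reaction energy in electronic energy between the separate, relaxed molecules of the two sides at PBE0-D3(BJ)/def2-SVP//B3LYP-D3(BJ)/def2-SVP in the gas phase that comes to 21.7 kcal/mol. The remaining pair shows a reaction energy in electronic energy between the separate, relaxed molecules of the two sides at ωB97M-V/def2-TZVP//B3LYP-D3(BJ)/def2-SVP in the gas phase that comes to 22.0 kcal/mol and a reaction energy in electronic energy between the separate, relaxed molecules of the two sides at ωB97X-D/6-311+G(d,p)//B3LYP-D3(BJ)/def2-SVP in the gas phase that comes to 14.9 kcal/mol.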